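What has to be made and broken in `O=[C:8]=[C:6](Cl)/[CH:1]=[CH:2]\[CH:9]=[CH2:4]>>O=[C:8]1[CH2:4][CH:9]=[CH:2][CH:1]=[C:6]1Cl`?

One bond has to be made, C8-C4, and what gives way elsewhere is double bonds that become single. The step drawn here, read from left to right, is a six-electron ring closure of a dienylketene to a cyclohexa-2,4-dienone. On the left stands an open chain, a ketene whose C8 carries the oxygen by one double bond and is joined to C6 by another. C6 bears the chlorine and links the ketene to a diene. The chain runs on through C1, C2 and C9 to C4, a methylene end, and it is drawn cis across C1-C2. On the right stands a six-membered ring, a chlorinated cyclohexadienone. C8 is now the ketone carbon of the ring, bonded to C6 and C4, and C4 is a ring methylene between C8 and C9. C8-C6 drops to a single bond, C1-C2 drops to a single bond and C9-C4 drops to a single bond. C6-C1 rises to a double bond and C2-C9 rises to a double bond.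

Reaction energies are differences between the reactant and the product, each at its lowest located minimum; all energies are electronic energies in the gas phase; the geometries come from B3LYP-D3(BJ)/def2-SVP and stay the same at both levels. From M06-2X/def2-TZVP to ωB97M-V/def2-TZVP this step's reaction energy goes from -32.9 kcal/mol to -34.4 kcal/mol: a shift of -1.5 kcal/mol. Over 127 counted steps of this class, shifts run from -3.1 kcal/mol to -1.8 kcal/mol in eight cases of ten, with a median of -2.3 kcal/mol; this step is among those counted and lies over that span. For a further step in this class, the class's rule gives its reaction energy at ωB97M-V/def2-TZVP as the one at M06-2X/def2-TZVP less 2.3 kcal/mol, give or take 0.8 kcal/mol (how far the span above reaches from its median); such a margin covers the move from one level to the other and says nothing of the error left at the second. For this step the rule yields -32.9 kcal/mol less 2.3 kcal/mol, that is -35.2 kcal/mol; at ωB97M-V/def2-TZVP the calculation gives -34.4 kcal/mol; 0.8 kcal/mol apart, inside the margin; a step beyond the span's end nearer the median can still lie inside the margin, which is the span's longer side.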